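`Br[c:5]1[cH:6][cH:8]o[cH:7]1.O=C/[CH:1]=[CH:3]/C(F)(F)F`

Six atoms carry all the bond changes: C1, C3, C7, C5, C6 and C8, and at the saddle point they form a ring of six atoms. Four of them belong to the bromofuran `Br[c:5]1[cH:6][cH:8]o[cH:7]1`, two to the enal `O=C/[CH:1]=[CH:3]/C(F)(F)F`. In the furan, C8 and C7 are the two carbons next to the ring oxygen, C5 bears the bromine, and C6 lies between C5 and C8. In the enal, C1 bears the aldehyde group and C3 bears the trifluoromethyl group.

Reading the product `O=C[C@H:1]1[C@H:8]2O[C@H:7]([C:5](Br)=[CH:6]2)[C@@H:3]1C(F)(F)F` against these: C8-C1 forms and C7-C3 forms, so two new bonds tie the two molecules into a bicycle with the oxygen as its bridge. C1-C3 drops to a single bond. C8-C6 drops to a single bond, and so does C5-C7, which drops to a single bond. C6-C5 rises to a double bond, with the bromine still on C5. The bromine end of the furan meets the trifluoromethyl end of the enal through C7-C3. The transition state is the exo one, with the enal s-cis.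

Note to self on how the numbers were made: saddle point and minima were optimised at B3LYP-D3(BJ)/def2-SVP in the gas phase, and every other level is a single point on those geometries.

The open questions. How high is the barrier at the geometry's own level? How far does the number differ at each other level? What does each give for the reaction energy?

Convention: unless something else is named, an energy here is an electronic energy at B3LYP-D3(BJ)/def2-SVP in the gas phase, and a barrier is counted from the separated molecules. At the geometry's own level I get a barrier of 10.3 kcal/mol in electronic energy above the separated molecules at B3LYP-D3(BJ)/def2-SVP in the gas phase. With it comes a reaction energy of -13.8 kcal/mol in electronic energy between the separate, relaxed molecules of the two sides at B3LYP-D3(BJ)/def2-SVP in the gas phase.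

Start with the nearest name. On the same geometries comes a barrier of 20.4 kcal/mol in electronic energy above the separated molecules at B3LYP/def2-SVP//B3LYP-D3(BJ)/def2-SVP in the gas phase. As for the shift, set against B3LYP-D3(BJ)/def2-SVP, B3LYP/def2-SVP//B3LYP-D3(BJ)/def2-SVP raises the barrier, counted from the separated molecules, by 10.1 kcal/mol, both in electronic energy in the gas phase. On the product side this level has a reaction energy of -3.9 kcal/mol in electronic energy between the separate, relaxed molecules of the two sides at B3LYP/def2-SVP//B3LYP-D3(BJ)/def2-SVP in the gas phase.

Next, the other basis set. Here the calculation finds a barrier of 15.8 kcal/mol in electronic energy above the separated molecules at B3LYP-D3(BJ)/def2-TZVP//B3LYP-D3(BJ)/def2-SVP in the gas phase. Set against B3LYP-D3(BJ)/def2-SVP, B3LYP-D3(BJ)/def2-TZVP//B3LYP-D3(BJ)/def2-SVP raises the barrier, counted from the separated molecules, by 5.5 kcal/mol, both in electronic energy in the gas phase. Alongside stands a reaction energy of -7.0 kcal/mol in electronic energy between the separate, relaxed molecules of the two sides at B3LYP-D3(BJ)/def2-TZVP//B3LYP-D3(BJ)/def2-SVP in the gas phase.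

Then the next name with that basis set. The result is a barrier of 11.4 kcal/mol in electronic energy above the separated molecules at PBE0-D3(BJ)/def2-TZVP//B3LYP-D3(BJ)/def2-SVP in the gas phase, with a reaction energy of -17.5 kcal/mol in electronic energy between the separate, relaxed molecules of the two sides at PBE0-D3(BJ)/def2-TZVP//B3LYP-D3(BJ)/def2-SVP in the gas phase. Set against B3LYP-D3(BJ)/def2-SVP, PBE0-D3(BJ)/def2-TZVP//B3LYP-D3(BJ)/def2-SVP raises the barrier, counted from the separated molecules, by 1.1 kcal/mol, both in electronic energy in the gas phase.

Two levels remain. One yields a barrier of 13.2 kcal/mol in electronic energy above the separated molecules at ωB97X-D/def2-SVP//B3LYP-D3(BJ)/def2-SVP in the gas phase, and a reaction energy of -19.6 kcal/mol in electronic energy between the separate, relaxed molecules of the two sides at ωB97X-D/def2-SVP//B3LYP-D3(BJ)/def2-SVP in the gas phase. Set against B3LYP-D3(BJ)/def2-SVP, ωB97X-D/def2-SVP//B3LYP-D3(BJ)/def2-SVP raises the barrier, counted from the separated molecules, by 2.9 kcal/mol, both in electronic energy in the gas phase.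

The remaining level comes out with a barrier of 10.8 kcal/mol in electronic energy above the separated molecules at M06-2X/6-31G(d)//B3LYP-D3(BJ)/def2-SVP in the gas phase. Its product side shows a reaction energy of -19.9 kcal/mol in electronic energy between the separate, relaxed molecules of the two sides at M06-2X/6-31G(d)//B3LYP-D3(BJ)/def2-SVP in the gas phase. For the shift, set against B3LYP-D3(BJ)/def2-SVP, M06-2X/6-31G(d)//B3LYP-D3(BJ)/def2-SVP moves the barrier, counted from the separated molecules, by 0.4 kcal/mol, which counts as about the same, both in electronic energy in the gas phase.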